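Let us start with what you can read off the drawing of `C1OC[C@H:4]([CH3:5])[O:3]1`. It is a five-membered ring with two oxygens. The ring carbon C4 carries four things: the hydrogen H4, the methyl carbon C5, the ring oxygen O3 and a ring methylene group. On the product side you see `C1OC[C-:4]=[O+:3]1` and methane, `[CH4:5]`.

Which bonds must change? C5-H4 forms. C4-H4 breaks, and C5-C4 breaks as well. In the drawing, C4-O3 rises to a double bond, with a formal negative charge on C4 and a formal positive charge on O3. The reacting atoms C4, C5 and H4 make a ring of three atoms at the transition state.

What would you expect from the structures alone? A forecaster who saw no numbers reasoned that two bonds are given up while only one is made. It thought that the lone pair on O3 would make up only in part for what C4 is left lacking. It also argued that the reverse step, the divalent carbon inserting into methane, should have a climb of its own, so the forward barrier should be very costly. On the sequence, the forecaster pictured H4 as the light and mobile atom, and it expected C5-H4 to change before C5-C4. The forecaster reasoned that the products would lie high in energy, so the transition state should be late. It expected the hydrogen shift and the carbon-carbon cleavage to blend into one continuous motion, a path in one stage.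

Now walk the path from the reactant end. Two conventions come before anything else. On energies, what follows is electronic energy at B3LYP-D3(BJ)/def2-SVP in the gas phase wherever nothing else is named, with each barrier counted from the minimum at the reactant end of the path. On the bonds, bond orders are Wiberg bond orders in the IAO basis and charges are IAO charges.

Where do the three atoms stand on the way up? Look at the distance from H4 to each of its two carbons, and at the carbon-carbon distance: 24% into the stretch of the path in which the bonds change, the electronic energy at B3LYP-D3(BJ)/def2-SVP in the gas phase stands at 77.3 kcal/mol above the minimum at the reactant end of the path; C5-H4 is 1.72 Å long (bond order 0.10), C4-H4 is 1.11 Å long (0.83), C5-C4 is 2.21 Å long (0.73).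

How high is the top? The calculation gives a barrier of 81.9 kcal/mol in electronic energy above the minimum at the reactant end of the path at B3LYP-D3(BJ)/def2-SVP in the gas phase. On the same geometries the calculation also gives a barrier of 86.3 kcal/mol in electronic energy above the minimum at the reactant end of the path at ωB97M-V/def2-TZVP//B3LYP-D3(BJ)/def2-SVP in the gas phase. On the height, the blind forecast of 85.0 kcal/mol for the barrier in electronic energy above the minimum at the reactant end of the path at B3LYP-D3(BJ)/def2-SVP in the gas phase came out 3.1 kcal/mol too high.

Where on the path does that top lie? On this question, the blind forecast that the transition state would be late does not hold: judged by how far the bond changes have come, the transition state is early.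

Next, go past the top and ask which carbon holds H4 there, and how far apart methane and the ring carbon now are: 75% into the stretch of the path in which the bonds change, the electronic energy at B3LYP-D3(BJ)/def2-SVP in the gas phase stands at 65.6 kcal/mol above the minimum at the reactant end of the path; C5-H4 is 1.11 Å long (bond order 0.84), C4-H4 is 1.73 Å long (0.12), C5-C4 is 2.58 Å long (0.12).

Two questions remain. Do the bond changes come in one go or in separate episodes? Here the blind forecast that the path would run in one stage holds: along the path the bonds change in one stage. And which bond moves ahead of the other? On the sequence, the forecast that C5-H4 would change before C5-C4 along the path has the numbers leaning against it: on the way up they put C5-C4 ahead, though not by enough on every measure for a firm call.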